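`Fc1cc(F)cc([CH2:4][OH:6])c1.C[N:5]=[CH2:8]>>Fc1cc(F)cc([CH:4]=[O:6])c1.C[NH:5][CH3:8]`

`C1COC([CH2:4][OH:6])O1.C[N:5]=[CH2:8]>>C1COC([CH:4]=[O:6])O1.C[NH:5][CH3:8]`

Taken from left to right as drawn, the one reaction is an uncatalysed transfer of two hydrogens from an alcohol to an imine and so is the other.

Both members share one imine on the left-hand side, with a methyl group on N5, and one secondary amine on the right-hand side, in which N5 carries the former H6 and two methyl groups. Beside the imine stands a primary alcohol, whose C4 bears H4 and whose O6 bears H6; beside the amine stands the aldehyde with the same carbon skeleton. In both members the right-hand side has two bonds that the left-hand side lacks, H4-C8 and H6-N5, and two bonds of the left-hand side are gone, H4-C4 and O6-H6. C4-O6 rises to a double bond, and C8-N5 drops to a single bond. The one group that is changed is the substituent on C4, an atom whose bonds change, and it stands there on both sides. In the 3,5-difluorophenyl member that substituent is a benzene ring joined to C4 through a ring carbon, with its two fluorines further off, each on a ring carbon two ring bonds from that carbon. In the 1,3-dioxolan-2-yl member it is a five-membered ring joined to C4 through the ring carbon that bears both ring oxygens, each of them two bonds from C4.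

Either member's reaction energy is a difference between the separate, relaxed molecules of the two sides: right-hand side less left-hand side; a difference of 1.0 kcal/mol or less is too close to call; above that, the lower reaction energy is the more negative or less positive one; the structures of reactants and products were optimised once, in the gas phase, and both media use them; only the medium changes; the reaction energies stay electronic and at B3LYP-D3(BJ)/def2-SVP. The 3,5-difluorophenyl member has a reaction energy of -11.6 kcal/mol in the gas phase, the 1,3-dioxolan-2-yl member one of -2.0 kcal/mol; the two differ by 9.6 kcal/mol, with the 3,5-difluorophenyl member the lower. In a conductor-like polarizable continuum model of acetonitrile, -10.4 kcal/mol is computed as the reaction energy of the 3,5-difluorophenyl member, -2.0 kcal/mol as that of the 1,3-dioxolan-2-yl member; the difference comes to 8.4 kcal/mol, and the lower value belongs to the 3,5-difluorophenyl member. Run the 1,3-dioxolan-2-yl member's reaction forwards and the 3,5-difluorophenyl member's backwards, on paper: the energy of that exchange is the 1,3-dioxolan-2-yl member's reaction energy less the 3,5-difluorophenyl member's. The 3,5-difluorophenyl member's reaction energy shifts by +1.2 kcal/mol between the gas phase and the conductor-like model of acetonitrile; the 1,3-dioxolan-2-yl member's shifts by 0.0 kcal/mol; the difference reads +9.6 kcal/mol in the gas phase and +8.4 kcal/mol in the conductor-like model of acetonitrile and so changes by 1.2 kcal/mol. For this class the count runs over 133 pairs, which draw on 123 reactions: a pair's difference changes by a median of 0.5 kcal/mol, against 0.6 kcal/mol for a reaction energy alone, both as sizes; in eight pairs out of ten the change is 1.0 kcal/mol or less; a lower member is named in the gas phase in 91 pairs; in the conductor-like model of acetonitrile that member stays lower in 89, gives way in none, and the call is too close in 2; this pair was itself counted. For a pair of the class that was not counted, carry the difference in the gas phase over unchanged; eight times out of ten the difference in the conductor-like model of acetonitrile lies within 1.0 kcal/mol of that; of the 91 ranked pairs the ranking survives in 89; the 0.5 kcal/mol of a difference compares with 0.6 kcal/mol for a reaction energy on its own: larger, though not double; whether the continuum model is right in itself, these counts do not say. The rule, applied to this pair, misses by 1.2 kcal/mol, outside the 1.0 kcal/mol allowed; the 3,5-difluorophenyl member stays the lower member, in the gas phase and in the conductor-like model of acetonitrile.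

How often such an estimate holds was counted on some computed cases of the class; for further cases it may hold less often.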